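How high is the barrier for this ring to leave its resting shape? We turn to the drawing: `O=C(N[C@H:8](C(=O)Nc1ccc(-c2c(C)[nH]nc2C)cc1)[C@@H:5]1[CH2:2][CH2:4][C@@H:6]([CH3:1])[CH2:7][CH2:3]1)c1n(C)ncc1`. The source of both geometries and energies is OrbMol v2, which is a neural network potential. We begin at the ring C5-C3-C7-C6-C4-C2, built of saturated carbons, and we see that only C5 and C6, sitting opposite each other, carry anything. C1 is a single methyl group on C6. C5 carries C8, and C8 holds the whole rest of the molecule: an amide nitrogen capped by a methylpyrazole carbonyl, and an amide carbonyl leading through nitrogen to a phenyl ring that bears a dimethylpyrazole. What happens here is a cyclohexane ring moving out of its chair. The remaining ring atoms, C2, C3, C4 and C7, are bare methylene carbons, and we watch them fold. How do C8 and C1 stand on the ring before anything moves? C8 on C5 is equatorial and C1 on C6 is equatorial in the starting chair. We treat the amides and both pyrazoles as passengers here, and we follow the ring alone. The potential was trained to match ωB97M-V in def2-TZVPD. What shape does the ring reach, and how much does its pucker change along the way? The ring begins as a chair and finishes as a boat-like form. The ring's puckering amplitude goes from 0.57 Å in the chair to 0.58 Å in the transition state and to 0.70 Å in the boat-like form. And what does the trip cost? Barriers start from the starting minimum, as gas-phase electronic energy, except where stated. The climb passes a saddle point 10.9 kcal/mol above the start in electronic energy, and we write beside it a free energy barrier of 11.3 kcal/mol at 298 K (low modes after Grimme). One starting conformer lies behind the barrier. Counted from the start, the final form is 7.5 kcal/mol higher in electronic energy. In free energy at 298 K the end lies at 7.9 kcal/mol against the start. On the board we also note a return barrier of 3.4 kcal/mol in electronic energy. The other chair lies beyond this step and was not computed.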